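I start with the groups on the reacting atoms, and I read them off `C[C:9]#[N+:8][CH2-:7].CC(C)(C)[C:5]#[C:3]C>>CC(C)(C)[C:5]1=[C:3](C)[C:9](C)=[N:8][CH2:7]1`. C9 carries a methyl group. N8 sits next to it and bears the formal positive charge. C7 is a methylene end with the formal negative charge. On the alkyne, C5 carries a tert-butyl group and C3 carries a methyl group. Two bonds must form: C9-C3 and C7-C5. The ring of the product has five atoms. As drawn, from left to right, this step is a 1,3-dipolar cycloaddition of a nitrile ylide to an alkyne.

How high is the climb? The forecaster reasoned that the ylide would be a very reactive dipole. It thought the carbanion end would be strongly nucleophilic and the bent dipole easy to distort. It expected the tert-butyl group beside the forming C7-C5 bond to raise the barrier somewhat. The forecaster judged that a real barrier would remain.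

And the energy of the whole step? The forecaster argued that two new carbon-carbon sigma bonds would replace one alkyne pi bond and the weak pi bonding of the ylide. It expected a strongly negative reaction energy on the way to the neutral cyclic imine. It thought the adjacent tert-butyl and methyl groups would trim that gain a little.

Now I fix my terms: unless something else is named, an energy here is an electronic energy at ωB97M-V/def2-TZVP on geometries from B3LYP-D3(BJ)/def2-SVP in the gas phase, and a barrier is counted from the complex of the two partners. For this saddle point the calculation gives a barrier in electronic energy above the complex of the two partners at ωB97M-V/def2-TZVP//B3LYP-D3(BJ)/def2-SVP in the gas phase that comes to 17.1 kcal/mol. The blind forecast of 11.0 kcal/mol for the barrier in electronic energy above the complex of the two partners at ωB97M-V/def2-TZVP//B3LYP-D3(BJ)/def2-SVP in the gas phase was 6.1 kcal/mol too low.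

I go through the kinds of energy one at a time. Zero-point energy is the next kind, and I write down a barrier in electronic energy with zero-point energy above the complex of the two partners at ωB97M-V/def2-TZVP//B3LYP-D3(BJ)/def2-SVP in the gas phase that comes to 17.0 kcal/mol. Going from electronic energy to electronic energy with zero-point energy at B3LYP-D3(BJ)/def2-SVP in the gas phase moves the barrier, counted from the complex of the two partners, by 0.1 kcal/mol, which counts as about the same. For enthalpy I note a barrier in enthalpy above the complex of the two partners at ωB97M-V/def2-TZVP//B3LYP-D3(BJ)/def2-SVP in the gas phase that comes to 16.2 kcal/mol. I turn to free energy and find a barrier in free energy (harmonic, 1 atm) above the complex of the two partners at ωB97M-V/def2-TZVP//B3LYP-D3(BJ)/def2-SVP in the gas phase that comes to 18.6 kcal/mol. Going from electronic energy to free energy (harmonic, 1 atm) at B3LYP-D3(BJ)/def2-SVP in the gas phase raises the barrier, counted from the complex of the two partners, by 1.5 kcal/mol.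

The treatment of low modes after Grimme gives each vibration an entropy between that of a harmonic oscillator and that of a free rotor, the softer the vibration the closer to the rotor, while zero-point energy and enthalpy stay harmonic. With that treatment I have a barrier in free energy (low modes after Grimme, 1 atm) above the complex of the two partners at ωB97M-V/def2-TZVP//B3LYP-D3(BJ)/def2-SVP in the gas phase that comes to 18.1 kcal/mol. Going from electronic energy to free energy (low modes after Grimme, 1 atm) at B3LYP-D3(BJ)/def2-SVP in the gas phase moves the barrier, counted from the complex of the two partners, by 1.0 kcal/mol, which counts as about the same.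

The standard state is the last thing I change. The harmonic treatment gives a barrier in free energy (harmonic, 1 M) above the complex of the two partners at ωB97M-V/def2-TZVP//B3LYP-D3(BJ)/def2-SVP in the gas phase that comes to 18.6 kcal/mol. The treatment of low modes gives a barrier in free energy (low modes after Grimme, 1 M) above the complex of the two partners at ωB97M-V/def2-TZVP//B3LYP-D3(BJ)/def2-SVP in the gas phase that comes to 18.1 kcal/mol.

Now I keep the geometries and change the level. On the geometries optimised at B3LYP-D3(BJ)/def2-SVP, the saddle point's and those of the minima on both sides, the barrier in electronic energy above the complex of the two partners in the gas phase comes to 16.0 kcal/mol at B3LYP-D3(BJ)/def2-SVP, 15.0 kcal/mol at PBE0-D3(BJ)/def2-SVP, 18.3 kcal/mol at ωB97X-D/6-311+G(d,p), 18.7 kcal/mol at ωB97X-D/def2-TZVP and 17.1 kcal/mol at ωB97M-V/def2-TZVP. I note two shifts against the geometry's own level. Going from B3LYP-D3(BJ)/def2-SVP to ωB97X-D/6-311+G(d,p)//B3LYP-D3(BJ)/def2-SVP, in electronic energy in the gas phase, raises the barrier, counted from the complex of the two partners, by 2.3 kcal/mol. Going from B3LYP-D3(BJ)/def2-SVP to ωB97X-D/def2-TZVP//B3LYP-D3(BJ)/def2-SVP, in electronic energy in the gas phase, raises the barrier, counted from the complex of the two partners, by 2.7 kcal/mol.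

Where does the step lead? I land on a reaction energy of -87.6 kcal/mol in electronic energy between the minima at the two ends of the path at ωB97M-V/def2-TZVP//B3LYP-D3(BJ)/def2-SVP in the gas phase. The geometry's own level gives a reaction energy of -82.2 kcal/mol in electronic energy between the minima at the two ends of the path at B3LYP-D3(BJ)/def2-SVP in the gas phase. The blind forecast of -62.0 kcal/mol for the reaction energy in electronic energy between the minima at the two ends of the path at ωB97M-V/def2-TZVP//B3LYP-D3(BJ)/def2-SVP in the gas phase was 25.6 kcal/mol too high.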